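`CC(=O)[C:4]#[N+:7][O-:5].CC[C:3]#[CH:6]`

Two bonds have to be made, C4-C6 and O5-C3, in `CC(=O)[C:4]#[N+:7][O-:5].CC[C:3]#[CH:6]>>CC[c:3]1[o:5][n:7][c:4](C(C)=O)[cH:6]1`. The step drawn here, read from left to right, is a 1,3-dipolar cycloaddition of a nitrile oxide to an alkyne. The nitrile oxide `CC(=O)[C:4]#[N+:7][O-:5]` is a chain of C4, N7 and O5. C4 is triply bonded to N7, which carries the formal positive charge, and N7 is singly bonded to O5, which carries the formal negative charge. The one substituent on C4 is an acetyl group, attached through its carbonyl carbon. The alkyne `[CH:6]#[C:3]CC` has its triple bond between C3 and C6 at the end of the chain: C6 bears one hydrogen and C3 bears an ethyl group. The carbon end of the nitrile oxide is joined to the hydrogen-bearing alkyne carbon, and its oxygen end to the ethyl-bearing alkyne carbon. What is new in the product `CC[c:3]1[cH:6][c:4](C(C)=O)[n:7][o:5]1` is a five-membered ring of O5, N7, C4, C6 and C3, with no formal charge left on N7 or O5. C4-N7 and C6-C3, drawn triple in the reactants, are now bonds of that ring. In it, C3 bears the ethyl group and O5, C4 bears the acetyl group, and C6 keeps its hydrogen. Gas phase, electronic energies, barriers from the separated molecules; the geometries come from B3LYP-D3(BJ)/def2-SVP. From B3LYP-D3(BJ)/def2-SVP to B3LYP-D3(BJ)/def2-TZVP this step's barrier goes from 4.9 kcal/mol to 7.2 kcal/mol: by +2.3 kcal/mol. The class's own record, 138 steps computed alike: a median move of +2.8 kcal/mol, eight of ten from +2.1 kcal/mol to +3.7 kcal/mol: this step lies inside that span. For a next step of this class computed alike, add the class's median to its barrier at B3LYP-D3(BJ)/def2-SVP and allow 0.9 kcal/mol either way for the barrier at B3LYP-D3(BJ)/def2-TZVP: the sum lay that near in eight of ten or more of the steps counted. On this step itself the barrier at B3LYP-D3(BJ)/def2-SVP lies 2.3 kcal/mol from the one at B3LYP-D3(BJ)/def2-TZVP; the median added brings it to 7.7 kcal/mol, 0.5 kcal/mol away: within the allowance. This step is one of the 138 steps counted.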